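`c1ccc([C:1]#[N+:2][S-:8])cc1.CC[C:3]#[C:5]C`

Bonds to make: C1-C5 and S8-C3; no bond breaks outright in `c1ccc([C:1]#[N+:2][S-:8])cc1.CC[C:3]#[C:5]C>>CC[c:3]1[s:8][n:2][c:1](-c2ccccc2)[c:5]1C`. As drawn, from left to right, this step is a 1,3-dipolar cycloaddition of a nitrile sulfide to an alkyne.

The left-hand molecule is benzonitrile sulfide: a phenyl ring on C1, a triple bond C1-N2, and a single bond from N2 to S8. As drawn, N2 carries the formal plus charge and S8 the formal minus charge, with C1 and S8 as the two ends of a three-atom chain. The partner is an unsymmetrical internal alkyne of five carbons, with C5-C3 as its triple bond. C3 carries an ethyl group and C5 a methyl group, and neither alkyne carbon carries a hydrogen. Of the two possible pairings, the drawing joins the phenyl-bearing C1 to the methyl-bearing C5, and S8 to the ethyl-bearing C3. The product is a neutral isothiazole, a five-membered ring of three carbons, one nitrogen and one sulfur, with both formal charges gone. C1-N2 and C5-C3, each drawn triple on the left, are ring bonds on the right.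

The structures are the gas-phase ones throughout, and a solvent model is laid on them in single-point calculations; the barriers told here are electronic energies, all at B3LYP-D3(BJ)/def2-SVP; barriers are heights above the separated molecules. For this step the calculation gives a barrier of 10.8 kcal/mol in the gas phase and of 13.1 kcal/mol in a conductor-like polarizable continuum model of acetonitrile; the shift with the change of medium is +2.3 kcal/mol. With 413 steps of this class counted, the shift of the barrier has +2.5 kcal/mol as its median and +1.9 kcal/mol to +3.8 kcal/mol as the span of eight in ten; this step belongs to those counted and lies within that span. If a further step of this class is in question, its barrier in the gas phase plus 2.5 kcal/mol stands for the one in the conductor-like model of acetonitrile, the margin being 1.3 kcal/mol, the span's greatest distance from the median; the margin is as wide as the shift scatters in the class and says nothing of a model's accuracy; at 1.3 kcal/mol the margin is over half of the median's 2.5 kcal/mol: the rule says which way the barrier shifts rather than how far. On the present step 10.8 kcal/mol plus 2.5 kcal/mol comes out at 13.3 kcal/mol; the calculation in the conductor-like model of acetonitrile gives 13.1 kcal/mol, a distance of 0.2 kcal/mol, inside the margin; had nothing been added, 2.3 kcal/mol would lie between the two.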